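Notes to self on the cycloaddition of `C1CC1[C:5]#[N+:8][O-:3]` with `CC[C:4](C)=[CH2:7]`.

Bonds to be made: C5-C4 forms and O3-C7 forms. Nothing on the list breaks outright. Inside the partners, C5-N8 drops from a triple bond to a double bond, and C4-C7 drops to a single bond. The full labelled equation is `C1CC1[C:5]#[N+:8][O-:3].CC[C:4](C)=[CH2:7]>>CC[C@@:4]1(C)[C:5](C2CC2)=[N:8][O:3][CH2:7]1`.

Who carries what, read straight off the drawings. C5 bears the cyclopropyl group and is bonded to N8, which has the formal positive charge. O3 sits on N8 and has the formal negative charge. On the alkene, C4 holds a methyl and an ethyl group, and C7 is the methylene end. In the product `CC[C@:4]1(C)[CH2:7][O:3][N:8]=[C:5]1C1CC1` the substituted carbon C4 is joined to C5, and the methylene C7 is joined to O3. The new ring of the product has five members: C4, C5, N8, O3, C7. C4 ends up with four different neighbours, so it is a stereocentre in the product. The cyclopropane ring is carried along unchanged on C5.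

Questions to keep in view while walking the path. How many stages does the path have? Where on it does the transition state lie? How high is the climb? How far has each of the two new bonds come at a given point?

Conventions, so that I do not mix things up when I reread this: unless something else is named, an energy here is an electronic energy at B3LYP-D3(BJ)/def2-SVP in the gas phase, and a barrier is counted from the complex of the two partners. Also, the bond orders are of Wiberg's kind, in the IAO basis.

Number of stages: the path runs in one stage. The reacting atoms form a ring of five atoms at the saddle point.

Now the walk from the reactant end. The things to look at near the start of the stretch are the two gaps between the partners, C5 to C4 and O3 to C7, and the energy there. In the calculation, 2% into the stretch of the path in which the bonds change, the electronic energy at B3LYP-D3(BJ)/def2-SVP in the gas phase stands at 12.9 kcal/mol above the complex of the two partners; C5-C4 is 2.59 Å long (bond order 0.05), O3-C7 is 2.56 Å long (0.06).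

Next thing to locate is the top. On the path, the transition state lies at 35% of the stretch of the path in which the bonds change. As a label for its position, judged by how far the bond changes have come, the transition state is early. The computed height of the top is a barrier in electronic energy above the complex of the two partners at B3LYP-D3(BJ)/def2-SVP in the gas phase that comes to 19.6 kcal/mol. A single point on the same geometry yields a barrier in electronic energy above the complex of the two partners at ωB97M-V/def2-TZVP//B3LYP-D3(BJ)/def2-SVP in the gas phase that comes to 22.1 kcal/mol.

How far along is each new bond, taken one by one? For the carbon-carbon contact, C5-C4 reaches half of its change at 48% of the stretch of the path in which the bonds change. For the oxygen-carbon contact, O3-C7 reaches half of its change at 54% of that stretch.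

One further stop on the product side of the top, again with the same two distances, their bond orders and the energy to check: 49% into the stretch of the path in which the bonds change, the electronic energy at B3LYP-D3(BJ)/def2-SVP in the gas phase stands at 17.0 kcal/mol above the complex of the two partners; C5-C4 is 2.06 Å long (bond order 0.49), O3-C7 is 2.14 Å long (0.42).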